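In `[N-:4]=[N+:3]=[O:9].C[C:2]#[C:5]Cc1ccccc1>>C[c:2]1[o:9][n:3][n:4][c:5]1Cc1ccccc1`, a methyl group sits on C2 of the alkyne and a benzyl group on C5, whose methylene carbon joins C5 to a phenyl ring. As drawn, from left to right, this step is a 1,3-dipolar cycloaddition of nitrous oxide to an alkyne. The left side holds two molecules. Nitrous oxide is an open chain of three atoms, with N3 in the middle, N4 at one end and O9 at the other; N4 carries a formal negative charge, N3 a formal positive charge and O9 none. In the alkyne, C2 and C5 are joined by the triple bond, and neither carbon carries a hydrogen. The right side holds one molecule, a five-membered ring of O9, N3, N4, C5 and C2, with no formal charge on any atom. Two new bonds close that ring: O9-C2 joins the oxygen end of nitrous oxide to the methyl-bearing carbon, and N4-C5 joins the nitrogen end to the benzyl-bearing carbon. C2-C5, the triple bond of the alkyne, and N3-N4 and O9-N3, the double bonds of nitrous oxide, are ring bonds on the right. No atom leaves a partner it has on the left.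

Electronic energies in the gas phase are used throughout; one set of geometries, optimised at B3LYP-D3(BJ)/def2-SVP, serves both levels; by reaction energy is meant the difference between the separate, relaxed molecules of the two sides. At B3LYP/def2-SVP this step's reaction energy is -40.0 kcal/mol; at B3LYP-D3(BJ)/def2-SVP it is -46.0 kcal/mol; the shift is -6.0 kcal/mol. Among the 119 steps counted for this class, the median shift is -4.3 kcal/mol and eight of ten fall between -6.0 kcal/mol and -3.9 kcal/mol; this step, one of those counted, lies at the lower end of that span. For a further step in this class, the estimate of the reaction energy at B3LYP-D3(BJ)/def2-SVP is the value at B3LYP/def2-SVP less 4.3 kcal/mol, with a margin of 1.7 kcal/mol (how far that span reaches from its median); it is the shift's spread that the margin measures: how near either level comes to the true value is another matter. For this step the rule yields -40.0 kcal/mol less 4.3 kcal/mol, that is -44.3 kcal/mol, where B3LYP-D3(BJ)/def2-SVP gives -46.0 kcal/mol, 1.7 kcal/mol away, inside the margin; the rule aside, 6.0 kcal/mol separates the value at B3LYP/def2-SVP from the value at B3LYP-D3(BJ)/def2-SVP.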